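Two bonds have to be made in `CC(=O)O/[CH:1]=[CH:6]\[CH:9]=[CH2:7].c1coc([CH:4]=[O:2])n1>>CC(=O)O[C@@H:1]1[CH:6]=[CH:9][CH2:7][C@H:4](c2ncco2)[O:2]1`: C7-C4 and C1-O2 form. Nothing is cut off either partner, and every atom of both molecules reappears in the product. C1, which bears the oxygen of the acetoxy group, ends up bonded to O2, and the methylene end C7 ends up bonded to C4, the former aldehyde carbon. C6-C1, C7-C9 and C4-O2 each drop to a single bond, and C9-C6 rises to a double bond. C4 keeps its five-membered ring as a substituent, and C1 keeps its acetoxy group. The product is a six-membered ring of C1, C6, C9, C7, C4 and O2, with its one ring double bond between C6 and C9. The step drawn here, read from left to right, is a hetero-Diels-Alder reaction of a diene with a heterodienophile. At the saddle point the reacting atoms form a ring of six atoms, and the transition state is exo. That saddle point and the minima on both sides were optimised at B3LYP-D3(BJ)/def2-SVP, and every other level named here is a single point on those geometries. What remains open is numerical. How high does the barrier stand at each level? How far does the number differ from one level to the next? And what does the reaction energy come to at each of them?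

Here the level is B3LYP-D3(BJ)/def2-SVP in the gas phase, energies are told in electronic energy and a barrier is measured from the separated molecules, save where something else is named. The shifts come first, each counted from the geometry's own level. Take to begin with a change of the basis set alone: going from B3LYP-D3(BJ)/def2-SVP to B3LYP-D3(BJ)/def2-TZVP//B3LYP-D3(BJ)/def2-SVP, in electronic energy in the gas phase, raises the barrier, counted from the separated molecules, by 5.4 kcal/mol. With a different functional on that same basis set, going from B3LYP-D3(BJ)/def2-SVP to M06-2X/def2-TZVP//B3LYP-D3(BJ)/def2-SVP, in electronic energy in the gas phase, raises the barrier, counted from the separated molecules, by 6.6 kcal/mol. A third functional, on the basis set of the geometry's own level, is the next case: going from B3LYP-D3(BJ)/def2-SVP to ωB97X-D/def2-SVP//B3LYP-D3(BJ)/def2-SVP, in electronic energy in the gas phase, raises the barrier, counted from the separated molecules, by 3.6 kcal/mol. That third functional on a further basis set ends the series: going from B3LYP-D3(BJ)/def2-SVP to ωB97X-D/6-311+G(d,p)//B3LYP-D3(BJ)/def2-SVP, in electronic energy in the gas phase, raises the barrier, counted from the separated molecules, by 6.9 kcal/mol.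

Now the barriers themselves, in the same order. The shifts start from a barrier of 16.4 kcal/mol at B3LYP-D3(BJ)/def2-SVP in the gas phase, in electronic energy, above the separated molecules. The change of basis set alone leaves the step with a barrier of 21.8 kcal/mol at B3LYP-D3(BJ)/def2-TZVP//B3LYP-D3(BJ)/def2-SVP in the gas phase, in electronic energy, above the separated molecules. The second functional brings a barrier of 23.0 kcal/mol at M06-2X/def2-TZVP//B3LYP-D3(BJ)/def2-SVP in the gas phase, in electronic energy, above the separated molecules. Third in the series stands a barrier of 20.0 kcal/mol at ωB97X-D/def2-SVP//B3LYP-D3(BJ)/def2-SVP in the gas phase, in electronic energy, above the separated molecules. The series ends with a barrier of 23.3 kcal/mol at ωB97X-D/6-311+G(d,p)//B3LYP-D3(BJ)/def2-SVP in the gas phase, in electronic energy, above the separated molecules.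

The same order serves for the energy of the whole step, from the two starting molecules to the six-membered ring. This series opens with a reaction energy of -29.6 kcal/mol at B3LYP-D3(BJ)/def2-SVP in the gas phase, in electronic energy, between the separate, relaxed molecules of the two sides. Next come a reaction energy of -22.3 kcal/mol at B3LYP-D3(BJ)/def2-TZVP//B3LYP-D3(BJ)/def2-SVP in the gas phase, in electronic energy, between the separate, relaxed molecules of the two sides and a reaction energy of -31.9 kcal/mol at M06-2X/def2-TZVP//B3LYP-D3(BJ)/def2-SVP in the gas phase, in electronic energy, between the separate, relaxed molecules of the two sides. The remaining two are a reaction energy of -36.3 kcal/mol at ωB97X-D/def2-SVP//B3LYP-D3(BJ)/def2-SVP in the gas phase, in electronic energy, between the separate, relaxed molecules of the two sides and a reaction energy of -30.8 kcal/mol at ωB97X-D/6-311+G(d,p)//B3LYP-D3(BJ)/def2-SVP in the gas phase, in electronic energy, between the separate, relaxed molecules of the two sides.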